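`C=C[C:6]#[N+:2][O-:1].C/[CH:9]=[N:7]/c1ccc(Cl)cc1`

Five atoms make up the ring in which the bonds change: O1, N2, C6, N7 and C9. The step as drawn is `C=C[C:6]#[N+:2][O-:1].C/[CH:9]=[N:7]/c1ccc(Cl)cc1>>C=C[C:6]1=[N:2][O:1][C@H:9](C)[N:7]1c1ccc(Cl)cc1`. The step drawn here, read from left to right, is a 1,3-dipolar cycloaddition of a nitrile oxide to an imine. Partner A is `C=C[C:6]#[N+:2][O-:1]`, which bears O1, N2 and C6, and partner B is `C/[CH:9]=[N:7]/c1ccc(Cl)cc1`, which bears N7 and C9.

What can be read off the drawing? Two bonds have to form, C6-N7 and O1-C9. C6-N2 is drawn triple on the left and double on the right. N7-C9 drops to a single bond. N2-O1 is drawn single on both sides, yet N2 carries a formal plus charge and O1 a formal minus charge on the left, and the product shows neither. C6 bears a vinyl group, N7 a chlorophenyl ring and C9 a methyl group.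

That leaves several things to establish. Do the new bonds appear in one stage, or does an intermediate stand between the two sides? Which of C6-N7 and O1-C9 changes first? Which partner gives up electrons?

Start with the geometry. The saddle point has 2.01 Å for C6-N7 and 2.40 Å for O1-C9 at the transition state. For comparison, the product has a C6-N7 distance of 1.40 Å at the product end of the path and an O1-C9 distance of 1.44 Å. A distance is still only a distance, and bonding needs its own measure: the charges are IAO charges and the bond orders are of Wiberg's kind, in the IAO basis, at B3LYP-D3(BJ)/def2-SVP.

How much bond stands between these atoms at the saddle point? Here the bond order of C6-N7 at the transition state, 0.35, is larger than that of O1-C9, 0.18. How far has each one come? C6-N7 has covered 33% of the way to its product bond order at the transition state, and O1-C9 has covered 18% of the way to its product bond order. Taking the pair as one, the two forming bonds have made 26% of their change in bond order on average, and the saddle point is early. Among the bonds already present, the same structure has a bond order of 2.02 for C6-N2 at the transition state, a bond order of 1.65 for N7-C9 and a bond order of 1.35 for N2-O1.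

Now the sequence, and the question of an intermediate. Along the path C6-N7 changes before O1-C9, and along the path the bonds change in one stage.

Which way does the charge go? Partner B has given up 0.11 e of charge at the transition state, and partner A has taken up 0.11 e of charge at the transition state.

Only now can the energy be asked for: how high is the pass? Barriers are counted from the separated molecules; unless something else is named they are given in free energy (harmonic, 1 M), in the gas phase, at ωB97M-V/def2-TZVP//B3LYP-D3(BJ)/def2-SVP. The calculation gives a 20.2 kcal/mol barrier in free energy (harmonic, 1 M) above the separated molecules at ωB97M-V/def2-TZVP//B3LYP-D3(BJ)/def2-SVP in the gas phase.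

And where does the step end? It ends with a reaction energy in free energy (harmonic, 1 M) between the separate, relaxed molecules of the two sides at ωB97M-V/def2-TZVP//B3LYP-D3(BJ)/def2-SVP in the gas phase that comes to -28.0 kcal/mol.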